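In `F/[CH:9]=[CH:1]/[CH:6]=[CH:3]/COC[CH:5]=[CH2:8]>>F[C@@H:9]1[CH2:8][C@H:5]2COC[C@@H:3]2[CH:6]=[CH:1]1`, fluorine sits on C9, at one end of the chain of four alkene carbons C9, C1, C6 and C3. A methylene, an ether oxygen and a second methylene link C3 to C5. C5 and C8 make up a vinyl group, and only hydrogens sit on C8. Two bonds form, C3-C5 and C9-C8. C6-C1 rises to a double bond, while C3-C6, C1-C9 and C5-C8 each drop to a single bond. The product `F[C@H]1C=C[C@H]2COC[C@@H]2C1` has a six-membered carbon ring fused to a five-membered ring that holds the oxygen.

The step drawn here, read from left to right, is an intramolecular Diels-Alder reaction.

The saddle point of this path has a trans ring fusion. The forecaster reasoned that an unactivated vinyl group would get no electronic help. It thought the tether should help by proximity, but it expected the folding of a three-atom tether to push the barrier back up. The forecaster judged a trans fusion the harder one for a five-membered ring. Fluorine on C9 should change the barrier only slightly. The forecaster reasoned that trading two pi bonds for two sigma bonds should be strongly downhill. It expected the move of fluorine to a saturated carbon to add a little driving force, and it expected the trans fusion to cost some of that back.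

Throughout, unless something else is named, barriers are counted from the reactant at its lowest located minimum and given in electronic energy, in the gas phase, at ωB97M-V/def2-TZVP//B3LYP-D3(BJ)/def2-SVP. The calculation gives a 26.6 kcal/mol barrier at ωB97M-V/def2-TZVP//B3LYP-D3(BJ)/def2-SVP in the gas phase, in electronic energy, above the reactant at its lowest located minimum. The blind forecast of 27.0 kcal/mol for the barrier in electronic energy above the reactant at its lowest located minimum at ωB97M-V/def2-TZVP//B3LYP-D3(BJ)/def2-SVP in the gas phase lies 0.4 kcal/mol over the calculated value and counts as a hit.

Other kinds of energy follow from the same saddle point. Zero-point energy brings a 27.5 kcal/mol barrier at ωB97M-V/def2-TZVP//B3LYP-D3(BJ)/def2-SVP in the gas phase, in electronic energy with zero-point energy, above the reactant at its lowest located minimum. Enthalpy brings a 26.1 kcal/mol barrier at ωB97M-V/def2-TZVP//B3LYP-D3(BJ)/def2-SVP in the gas phase, in enthalpy, above the reactant at its lowest located minimum. Free energy comes next, with a 30.5 kcal/mol barrier at ωB97M-V/def2-TZVP//B3LYP-D3(BJ)/def2-SVP in the gas phase, in free energy (harmonic, 1 atm), above the reactant at its lowest located minimum. The treatment of the low modes then gives a 29.5 kcal/mol barrier at ωB97M-V/def2-TZVP//B3LYP-D3(BJ)/def2-SVP in the gas phase, in free energy (low modes after Grimme, 1 atm), above the reactant at its lowest located minimum.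

The standard state of a free energy is the reference condition for each species, a fixed pressure for a gas and a fixed concentration for dissolved species. With the other standard state, the harmonic route gives a 30.5 kcal/mol barrier at ωB97M-V/def2-TZVP//B3LYP-D3(BJ)/def2-SVP in the gas phase, in free energy (harmonic, 1 M), above the reactant at its lowest located minimum. The route with the low modes gives a 29.5 kcal/mol barrier at ωB97M-V/def2-TZVP//B3LYP-D3(BJ)/def2-SVP in the gas phase, in free energy (low modes after Grimme, 1 M), above the reactant at its lowest located minimum.

Where does the count start? From the minimum that opens the path, the calculation has a 22.1 kcal/mol barrier at ωB97M-V/def2-TZVP//B3LYP-D3(BJ)/def2-SVP in the gas phase, in electronic energy, above the minimum at the reactant end of the path.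

Where the step leads is the last question. The step ends at a -38.2 kcal/mol reaction energy at ωB97M-V/def2-TZVP//B3LYP-D3(BJ)/def2-SVP in the gas phase, in electronic energy, between the reactant and the product, each at its lowest located minimum. The blind forecast of -36.0 kcal/mol for the reaction energy in electronic energy between the reactant and the product, each at its lowest located minimum at ωB97M-V/def2-TZVP//B3LYP-D3(BJ)/def2-SVP in the gas phase lies 2.2 kcal/mol over the calculated value. The path itself shows a -42.8 kcal/mol reaction energy at ωB97M-V/def2-TZVP//B3LYP-D3(BJ)/def2-SVP in the gas phase, in electronic energy, between the minima at the two ends of the path. The geometry method shows a -38.5 kcal/mol reaction energy at B3LYP-D3(BJ)/def2-SVP in the gas phase, in electronic energy, between the minima at the two ends of the path.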